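The bonds to be made in `CCC=[C:4]=[O:3].CO[CH:1]=[C:7]=O>>CC/C=[C:4]1\[O:3][C:7](=O)[C@@H:1]1OC` are C1-C4 and C7-O3, while C1-C7 and C4-O3 each drop to a single bond. The step drawn here, read from left to right, is a [2+2] cycloaddition of two ketenes to a 4-alkylidene beta-lactone (the diketene type). Ethylketene, `CCC=[C:4]=[O:3]`, has a cumulated chain of three atoms: a carbon bearing an ethyl group and one hydrogen is double-bonded to C4, and C4 is double-bonded to O3. Methoxyketene, `CO[CH:1]=[C:7]=O`, is a ketene too: C1 bears a methoxy group and one hydrogen and is double-bonded to C7, and C7 is double-bonded to an unlabelled oxygen. Each molecule brings two reacting atoms. In ethylketene these are C4 and its oxygen O3; in methoxyketene they are C1 and C7, the two carbons of the ketene unit. The pairing links carbon to carbon at one end, C1 to C4, and carbon to oxygen at the other, C7 to O3. The double bond from C4 to the carbon bearing the ethyl group is drawn on both sides of the arrow, and so is the double bond from C7 to the unlabelled oxygen. Every atom of both ketenes is kept in the product, a one-to-one adduct. New in that product is a four-membered ring of C1, C4, O3 and C7. In it, C4 bears the exocyclic double bond, O3 is the ring oxygen between C4 and C7, C7 is the carbonyl carbon of the lactone, and C1 is a saturated ring carbon with its hydrogen and methoxy group, drawn as a stereocentre of defined configuration.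
Both barriers count from the separated molecules, at B3LYP-D3(BJ)/def2-SVP, with geometries and harmonic frequencies of that level, as ideal gases at 298.15 K and 1 atm each; in this class two molecules meet at the saddle point. Added here are the changes in zero-point energy and thermal enthalpy and the entropy term, which is minus the temperature times the change in entropy. A correction of +13.5 kcal/mol leads from 12.1 kcal/mol in electronic energy to 25.6 kcal/mol in free energy. By itself the entropy term is +12.7 kcal/mol: two molecules that moved freely are one unit at the saddle point, and that motion is now vibration. 272 reactions of the class are counted: their median correction is +14.0 kcal/mol, and four of five run from +13.1 kcal/mol to +14.9 kcal/mol; here it lies inside that range. For a further reaction of the class: its electronic barrier plus 14.0 kcal/mol, margin 0.9 kcal/mol: enough in at least four of five counted reactions. For this reaction the sum is 26.1 kcal/mol, the computed barrier 25.6 kcal/mol: a gap of 0.5 kcal/mol, inside the margin.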